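Start with the two molecules as drawn. In `C/[CH:1]=[O+:3]/[O-:8]` the carbon C1 carries a methyl group and a hydrogen and is double-bonded to O3, which bears a formal positive charge; the terminal oxygen O8 next to it bears the negative one. In `N[C:5](=O)[CH3:7]` the carbonyl carbon C5 holds an amino group, the carbonyl oxygen and the methyl carbon C7. The product `C[CH:1]([O:3][O:8][C:5](N)=O)[CH3:7]` has C7 on C1 and O8 on C5.

Reading one side against the other gives the list of changes. C5-O8 forms and C1-C7 forms. C7-C5 breaks, and that is a carbon-carbon single bond of the amide. C1-O3 drops to a single bond. The methyl group leaves the carbonyl carbon for C1, while the chain of the two oxygens ends up between C1 and C5 as a peroxide link. All of this is written as one step.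

How high is the barrier for a step that has to break such a bond? And how does the answer differ with the level at which the energy is taken? The saddle point and the minima on both sides were optimised at B3LYP-D3(BJ)/def2-SVP, and every other level is a single point on those structures. A word on conventions: unless something else is named, an energy here is an electronic energy at B3LYP-D3(BJ)/def2-SVP in the gas phase, and a barrier is counted from the separated molecules.

At the geometry's own level the calculation gives a 40.4 kcal/mol barrier in electronic energy above the separated molecules at B3LYP-D3(BJ)/def2-SVP in the gas phase. Next comes the level of the same name without the added term, with a 46.0 kcal/mol barrier in electronic energy above the separated molecules at B3LYP/def2-SVP//B3LYP-D3(BJ)/def2-SVP in the gas phase. As for the shift, set against B3LYP-D3(BJ)/def2-SVP, B3LYP/def2-SVP//B3LYP-D3(BJ)/def2-SVP raises the barrier, counted from the separated molecules, by 5.6 kcal/mol, both in electronic energy in the gas phase. The remaining level yields a 42.5 kcal/mol barrier in electronic energy above the separated molecules at M06-2X/def2-TZVP//B3LYP-D3(BJ)/def2-SVP in the gas phase. For this one, set against B3LYP-D3(BJ)/def2-SVP, M06-2X/def2-TZVP//B3LYP-D3(BJ)/def2-SVP raises the barrier, counted from the separated molecules, by 2.1 kcal/mol, both in electronic energy in the gas phase.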